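Here is the step as drawn: `CC[C:3](=[O:6])/[CH:2]=[C:8](/C)[O:4][SiH:1](C)C>>CC/[C:3]([O:6][SiH:1](C)C)=[CH:2]/[C:8](C)=[O:4]`. What sits on or next to the reacting atoms? You find an ethyl group on C3, a methyl group on C8, and one hydrogen on C2, the carbon between them. The step drawn here, read from left to right, is a 1,5-shift of a silyl group between the two oxygens of a silyl enol ether of a 1,3-dicarbonyl compound.

Now walk along the reactant, and start at the silicon. Si1 carries one hydrogen and two methyl groups, and it is bonded to O4. O4 is joined to C8 by a single bond. C8 stands in a double bond to C2, C2 is joined to C3 by a single bond, and C3 carries O6 as its carbonyl oxygen. So you have two oxygens on one chain of three carbons: O4 is bonded to silicon and O6 to carbon alone.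

Does any atom enter or leave? None does: the two sides of the reaction hold the same atoms. Which bonds to silicon change? O6-Si1 forms and O4-Si1 breaks, while the hydrogen and the two methyl groups stay on Si1. And what happens along the chain? C3-C2 rises to a double bond and C2-C8 drops to a single bond. C8-O4 rises to a double bond and O6-C3 drops to a single bond. What is new in the product, `CC/[C:3](=[CH:2]/[C:8](C)=[O:4])[O:6][SiH:1](C)C`? C8 now bears the carbonyl oxygen O4 beside its methyl group, and C3 bears the silylated oxygen O6 beside its ethyl group.

Barriers from the reactant at its lowest located minimum, in electronic energy, in the gas phase, on geometries optimised at B3LYP-D3(BJ)/def2-SVP. From M06-2X/def2-TZVP to ωB97M-V/def2-TZVP this step's barrier goes from 8.3 kcal/mol to 6.8 kcal/mol: by -1.5 kcal/mol. In its class, 96 steps computed alike, the same change comes to -1.3 kcal/mol in the median and to between -1.8 kcal/mol and -0.6 kcal/mol in eight of ten: this step lies inside that span. The barrier at M06-2X/def2-TZVP with the class's median added came within 0.7 kcal/mol of the barrier at ωB97M-V/def2-TZVP in eight of ten or more of these steps: allow for as much on a next step of the class. On this step itself 8.3 kcal/mol with the median added gives 7.0 kcal/mol, 0.2 kcal/mol from the 6.8 kcal/mol at ωB97M-V/def2-TZVP: within that allowance; with nothing added the two barriers lie 1.5 kcal/mol apart; this step is one of the 96 steps counted.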